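Start with the groups at the reacting atoms in `N#CC[N:7]=[N+:5]=[N-:4].c1csc([C:8]#[CH:6])c1>>N#CC[n:7]1[n:5][n:4][cH:6][c:8]1-c1cccs1`. N7, the azide nitrogen that carries carbon, bears a cyanomethyl group: a methylene joined to a cyano group. Along the chain stands N5, with a formal positive charge, and then the end atom N4, with a formal negative charge and no substituent. In the alkyne, C8 bears a thiophene ring, bound through the ring carbon next to sulfur, and C6 is the alkyne end, with one hydrogen.

The step drawn here, read from left to right, is a 1,3-dipolar cycloaddition of an azide to an alkyne.

Which bonds must form? Two, both between the azide and the alkyne: N7-C8 forms and N4-C6 forms. So the substituted nitrogen N7 meets the carbon that bears the thiophene ring, and the bare end N4 meets the carbon that bears hydrogen.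

Does any bond break? None does. N7-N5 and N5-N4 are drawn as the double bonds of the azide chain, and C8-C6 as the triple bond of the alkyne. All three stay in place, with their order going down.

What do the reacting atoms make at the saddle point? They form a ring of five atoms.

And what is new in the product? A triazole ring of five atoms as drawn, with no formal charge on its nitrogens. N7 now bears the cyanomethyl group and C8 the thiophene ring, on neighbouring ring atoms, while C6 keeps its hydrogen.

The geometries come from B3LYP-D3(BJ)/def2-SVP; the barriers, electronic energies in the gas phase, count from the separated molecules.

19.7 kcal/mol at B3LYP/def2-SVP, 11.8 kcal/mol at B3LYP-D3(BJ)/def2-SVP: this step's barrier moves by -7.9 kcal/mol between the two. The class's own record, 131 steps computed alike: a median move of -6.6 kcal/mol, eight of ten from -8.0 kcal/mol to -5.2 kcal/mol: this step lies inside that span. Add the class's median to a barrier at B3LYP/def2-SVP: in eight of ten or more of these steps the sum lay within 1.4 kcal/mol of the barrier at B3LYP-D3(BJ)/def2-SVP; on a next step of the class allow for as much. For this step the sum is 13.1 kcal/mol and the barrier at B3LYP-D3(BJ)/def2-SVP 11.8 kcal/mol: 1.3 kcal/mol apart, within the allowance; with nothing added the two barriers lie 7.9 kcal/mol apart; this step is itself among the 131 steps counted.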